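How high is the barrier for opening this ring, when one saddle point seems to carry several numbers? That is a fair question, so let us take it slowly, and begin with what sits on the ring in the drawing: `O=[C:9]1[CH:2]=[C:6](c2ccccc2)[C@H:8]1c1ccncc1>>O=[C:9]=[CH:2]/[C:6](c1ccccc1)=[CH:8]\c1ccncc1`.

The ring on the left has four atoms. C9 carries the carbonyl oxygen, C2 carries one hydrogen, C6 carries a phenyl group, and C8 carries one hydrogen and a pyridyl group. Going from left to right, C9-C8 breaks, C9-C2 rises to a double bond, C6-C8 rises to a double bond, and C2-C6 drops to a single bond.

The step drawn here, read from left to right, is an electrocyclic ring opening of a cyclobutenone to a vinylketene.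

Before any number, see what the structures alone suggested to a forecaster. The forecaster reasoned that the height would be set largely by the cost of partly breaking the ring bond. It expected the carbonyl group to help the opening. The forecaster reasoned that the phenyl and pyridyl groups would gain conjugation and ease the climb a little further. For the two ends of the step, the forecaster reasoned that a ketene should be somewhat less stable than a cyclic ketone. It expected the extended conjugation with both aryl groups to compensate for nearly all of that cost, with the open form ending slightly above the ring.

Now we need a common footing for the energies: energies are given in electronic energy at ωB97M-V/def2-TZVP//B3LYP-D3(BJ)/def2-SVP in the gas phase, unless something else is named, and a barrier is counted from the minimum at the reactant end of the path.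

The bare saddle point stands at a barrier in electronic energy above the minimum at the reactant end of the path at ωB97M-V/def2-TZVP//B3LYP-D3(BJ)/def2-SVP in the gas phase that comes to 27.5 kcal/mol.

The blind forecast of 26.0 kcal/mol for the barrier in electronic energy above the minimum at the reactant end of the path at ωB97M-V/def2-TZVP//B3LYP-D3(BJ)/def2-SVP in the gas phase came out 1.5 kcal/mol too low, which counts as a hit.

Now walk through the kinds of energy, one at a time. The first correction is zero-point energy, and with it we have a barrier in electronic energy with zero-point energy above the minimum at the reactant end of the path at ωB97M-V/def2-TZVP//B3LYP-D3(BJ)/def2-SVP in the gas phase that comes to 25.9 kcal/mol. Enthalpy is the next stop, with a barrier in enthalpy above the minimum at the reactant end of the path at ωB97M-V/def2-TZVP//B3LYP-D3(BJ)/def2-SVP in the gas phase that comes to 25.9 kcal/mol. Free energy then brings us to a barrier in free energy (harmonic, 1 atm) above the minimum at the reactant end of the path at ωB97M-V/def2-TZVP//B3LYP-D3(BJ)/def2-SVP in the gas phase that comes to 26.3 kcal/mol. Treating the low modes differently gives a barrier in free energy (low modes after Grimme, 1 atm) above the minimum at the reactant end of the path at ωB97M-V/def2-TZVP//B3LYP-D3(BJ)/def2-SVP in the gas phase that comes to 26.1 kcal/mol.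

The standard state of a free energy is the reference concentration or pressure assigned to each species, the point from which its free energy is counted. Switching that reference for the harmonic treatment, we arrive at a barrier in free energy (harmonic, 1 M) above the minimum at the reactant end of the path at ωB97M-V/def2-TZVP//B3LYP-D3(BJ)/def2-SVP in the gas phase that comes to 26.3 kcal/mol. The same switch with the low modes treated after Grimme gives a barrier in free energy (low modes after Grimme, 1 M) above the minimum at the reactant end of the path at ωB97M-V/def2-TZVP//B3LYP-D3(BJ)/def2-SVP in the gas phase that comes to 26.1 kcal/mol.

Last, look at where the step leads. The open vinylketene ends with a reaction energy of 2.3 kcal/mol in electronic energy between the minima at the two ends of the path at ωB97M-V/def2-TZVP//B3LYP-D3(BJ)/def2-SVP in the gas phase. The geometry method has a reaction energy of 0.3 kcal/mol in electronic energy between the minima at the two ends of the path at B3LYP-D3(BJ)/def2-SVP in the gas phase. On the balance between the two ends, the blind forecast of 3.0 kcal/mol for the reaction energy in electronic energy between the minima at the two ends of the path at ωB97M-V/def2-TZVP//B3LYP-D3(BJ)/def2-SVP in the gas phase came out 0.7 kcal/mol too high, which counts as a hit.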